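Look at what is drawn, and start with the groups on the reacting atoms: `C/C(=C\N)C[C:2](O)=[O:9].[H][H]>>C/C(=C\N)C[CH:2](O)[OH:9]`. What does C2 carry? It carries a hydroxyl group, the doubly bonded O9 and a methylene group, so the molecule on the left is a carboxylic acid. O9 is bonded to C2 and to nothing else. The partner is molecular hydrogen, Ha joined to Hb. That is the step in front of you. Steps of two public data sets, computed anew, with the same pattern of forming, breaking and order-changing bonds between the same elements make up its class.

What lies beyond the carboxyl group? The methylene group links C2 to a carbon-carbon double bond. The carbon attached to the methylene group carries a methyl group, and the other end of the double bond carries an amino group and one hydrogen. None of these atoms has a label, and all of them stand unchanged on the right of the arrow. The hydroxyl group on C2 also stays in place; its oxygen has no label.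

Which bonds change, then? Ha-Hb breaks. C2-Hb forms, and this joins Hb to the carboxyl carbon. O9-Ha forms, and this joins the other hydrogen to the doubly bonded oxygen. C2-O9 drops to a single bond. Does anything leave? No atom does: both hydrogens stay in the one product. At the saddle point the reacting atoms form a ring of four atoms: C2, O9, Ha and Hb. What is new in the product? C2 now bears Hb and two hydroxyl groups, and O9 now bears Ha.

Electronic energies in the gas phase, barriers from the separated molecules; both levels on geometries from B3LYP-D3(BJ)/def2-SVP. This step's barrier reads 69.4 kcal/mol at B3LYP/def2-SVP and 67.2 kcal/mol at B3LYP-D3(BJ)/def2-SVP, a move by -2.2 kcal/mol. That move has a median of -2.2 kcal/mol in its class (44 steps computed alike) and runs from -2.7 kcal/mol to -1.7 kcal/mol in eight of ten: this step lies inside that span. What to allow for on a next step of this class computed alike: 0.5 kcal/mol around the barrier at B3LYP/def2-SVP with the class's median added, as in eight of ten or more of these steps. For this step too the sum came within the allowance: 67.2 kcal/mol, 0.0 kcal/mol from its barrier at B3LYP-D3(BJ)/def2-SVP; with nothing added the two barriers lie 2.2 kcal/mol apart; this step is one of the 44 steps counted.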